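The bonds to be made and broken in `O=C(C(F)F)[N:5]=[S@@:7](c1ccccc1)[CH2:4][CH3:8]>>[CH2:8]=[CH2:4].O=C(C(F)F)[NH:5][S:7]c1ccccc1` are three: H8-N5 forms, and H8-C8 and C4-S7 break, as H8 passes from carbon C8 to nitrogen N5 and the ethyl group leaves sulfur S7. The reactant is one neutral molecule, and no second molecule enters the step. Its sulfur, S7, is a stereocentre, drawn with a double bond to N5 and with single bonds to a phenyl ring and to the ethyl group. The ethyl group is joined to sulfur through its methylene carbon C4; C8 is its methyl carbon, and H8 is one of the three hydrogens on C8. N5 carries a difluoroacetyl group: the carbonyl carbon attached to N5 bears a doubly bonded oxygen and a carbon with two fluorines and one hydrogen. N5 and C8 are not bonded to each other in the reactant; the chain between them runs through S7 and C4. Two molecules come out of the step. C8-C4 rises to a double bond, and C4 and C8 leave as ethylene, each a methylene end. In the other product, N5 bears the former H8 and has a single bond to S7, and S7 is left with two neighbours, N5 and the phenyl ring.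

A card (a summary in numbers, counted over reactions of one class) of this reaction's class rests on 40 reactions that we have computed ourselves; each is, as drawn, a syn elimination of a sulfilimine over five centres, the nitrogen taking the beta hydrogen, giving an alkene and a sulfenamide; these reactions all start from an N-acylsulfilimine with an ethyl group or a tert-butyl group on sulfur, or an N-sulfonylsulfilimine with an ethyl group or a tert-butyl group on sulfur. Energies are electronic energies at ωB97M-V/def2-TZVP//B3LYP-D3(BJ)/def2-SVP in the gas phase; a barrier counts from the minimum at the reactant end of the path. The card's barriers have a median of 33.9 kcal/mol; eight of ten lie between 30.0 kcal/mol and 35.7 kcal/mol. On its own members, one left out at a time, the card's estimate errs by 1.7 kcal/mol on the mean and stays within two kcal/mol for 70% of them. For this reaction the estimate, the median of the other members, is 34.0 kcal/mol. Computed for this reaction itself, the barrier is 33.5 kcal/mol. Against the card's middle eight tenths this barrier lies inside the span. The estimate missed by 0.5 kcal/mol, too high; that is smaller than the card's mean error of 1.7 kcal/mol. At the saddle point, for H8-N5 the card's middle eight tenths run from 1.40 Å to 1.47 Å, the card's estimate is 1.43 Å, the calculated length 1.44 Å; for H8-C8 the card's middle eight tenths run from 1.25 Å to 1.30 Å, the card's estimate is 1.28 Å, the calculated length 1.27 Å; for C4-S7 the card's middle eight tenths run from 2.39 Å to 2.55 Å, the card's estimate is 2.41 Å, the calculated length 2.40 Å.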